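`C#[C:4][C:2](=O)C/[C:9](C)=[CH:6]/N`

Four atoms make up the ring in which the bonds change at the saddle point: C2, C4, C6 and C9. The starting material is `C#[C:4][C:2](=O)C/[C:9](C)=[CH:6]/N`. In it the ketone carbon C2 carries the alkynyl carbon C4 on one side and a methylene group on the other, and that methylene group leads on to C9, which bears a methyl group and is double-bonded to C6, the carbon with the amino group. The product is `C#[C:4][CH:6](N)[C:9]1(C)C[C:2]1=O`. Reading one drawing against the other, C2-C9 forms and C6-C4 forms, while C2-C4 breaks and C9-C6 drops to a single bond. The ethynyl group therefore leaves the carbonyl carbon and ends up on the carbon next to nitrogen. C2, the methylene carbon and C9 now close a small ring of three carbons that still holds the ketone.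

The whole step reads `C#[C:4][C:2](=O)C/[C:9](C)=[CH:6]/N>>C#[C:4][CH:6](N)[C:9]1(C)C[C:2]1=O`. The saddle point and the minima on both sides of it were optimised at B3LYP-D3(BJ)/def2-SVP, and every other level here was applied to those same structures.

How high is the climb for such a swap across four atoms? And how far does the answer depend on the level that is asked? Before any energy, the convention: energies are given in electronic energy at B3LYP-D3(BJ)/def2-SVP in the gas phase, unless something else is named, and a barrier is counted from the minimum at the reactant end of the path.

The dispersion term comes before the other levels. As the calculation has it, at B3LYP-D3(BJ)/def2-SVP, in electronic energy, the D3(BJ) dispersion term moves the barrier, counted from the minimum at the reactant end of the path, by 0.8 kcal/mol, which counts as about the same.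

Next in line are the two levels with the triple-zeta basis set. For this saddle point, in electronic energy in the gas phase, the change from B3LYP-D3(BJ)/def2-SVP to M06-2X/def2-TZVP//B3LYP-D3(BJ)/def2-SVP raises the barrier, counted from the minimum at the reactant end of the path, by 1.1 kcal/mol. Going on to the other one, in electronic energy in the gas phase, the change from B3LYP-D3(BJ)/def2-SVP to ωB97M-V/def2-TZVP//B3LYP-D3(BJ)/def2-SVP raises the barrier, counted from the minimum at the reactant end of the path, by 2.2 kcal/mol.

Now the barriers themselves, in the same order of levels. With the dispersion term left out, the computed result is a 75.0 kcal/mol barrier in electronic energy above the minimum at the reactant end of the path at B3LYP/def2-SVP//B3LYP-D3(BJ)/def2-SVP in the gas phase. The single point that comes next yields a 75.3 kcal/mol barrier in electronic energy above the minimum at the reactant end of the path at M06-2X/def2-TZVP//B3LYP-D3(BJ)/def2-SVP in the gas phase. The remaining level puts the climb at a 76.4 kcal/mol barrier in electronic energy above the minimum at the reactant end of the path at ωB97M-V/def2-TZVP//B3LYP-D3(BJ)/def2-SVP in the gas phase.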